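I begin with what the forecaster could see. It had the two structures, the list of bonds that change, the level and the medium. It had no number of the calculation.

I read the structures myself. The reactant is `N[O:3][CH2:2][C:7](O)(O)[OH:5]` and the product is `N[O:3][C:7](O)(O)[CH2:2][OH:5]`. In the reactant O3 sits on the methylene carbon C2, and O5 is a hydroxyl oxygen on C7. C7 bears two further hydroxyl groups. C2 and C7 are bonded to each other in both structures. In the product the two oxygens have swapped carbons. C7-O3 forms. C2-O5 forms. C7-O5 breaks. C2-O3 breaks. The reacting atoms C2, O3, C7 and O5 make a ring of four atoms at the transition state.

Now the forecaster's reasoning. The forecaster reasoned that two strong carbon-oxygen bonds would be partly broken at once. It reasoned that the small ring would force poor overlap at both bridging oxygens. The forecaster thought the hydroxyl groups on C7 could steady some positive charge there as O5 departs. It expected the plain methylene carbon to give no such help. The forecaster judged the aminooxy oxygen a somewhat better leaving group than a hydroxyl. It reasoned that the gas phase would offer nothing to support charge separation, so it expected a costly step. On the position, the forecaster argued that each side has one carbon with three oxygens and one carbon with a single oxygen. It therefore expected the overall energy to change hardly at all, and it guessed a central transition state. For the two bonds to O5 it expected stretched lengths close to each other.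

Next I set the saddle point beside that. I take the geometry. The calculation gives lengths of 2.23 Å for C7-O3 and 1.88 Å for C2-O5 and 2.09 Å for C7-O5 and 1.93 Å for C2-O3 at the transition state. I want the bonding as well as the distances. A word on terms: by bond order is meant the Wiberg bond order in the IAO basis, by charge the IAO charge, at B3LYP-D3(BJ)/def2-SVP on the data set's geometries. On the two bonds to O5: C7-O5 stands at 78% of its change in bond order at the transition state, and C2-O5 stands at 44% of its change in bond order. On the two bonds to O3: C2-O3 stands at 60% of its change in bond order, and C7-O3 stands at 15% of its change in bond order. Over the whole ring, on average the four forming and breaking bonds stand at 49% of their change in bond order. I look at the charges on the carbon that gives up O5 and on O5 itself. The calculation gives C7 with a charge of 0.59 e and O5 with a charge of -0.68 e.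

Now I need the energies, and a convention comes with them: what follows is electronic energy at B3LYP-D3/TZVP in the gas phase wherever nothing else is named, with each barrier counted from the reactant as the data set optimised it on its own. The energies are the RGD1 data set's own, at B3LYP-D3/TZVP; the set assigned the saddle point to this reaction with a trained classifier and reports no path followed from it at a DFT level; bond orders and charges are ours, at B3LYP-D3(BJ)/def2-SVP on the data set's geometries. For the forward step the calculation gives a barrier in electronic energy at B3LYP-D3/TZVP in the gas phase (above the reactant as the data set optimised it on its own) that comes to 71.7 kcal/mol. For the two sides against each other it gives a reaction energy in electronic energy at B3LYP-D3/TZVP in the gas phase (between the molecules of the two sides, each as the data set optimised it on its own) that comes to -4.9 kcal/mol. At this level the calculation puts the step further downhill than the forecaster's guess of hardly any change in energy. For the way back it gives a reverse barrier in electronic energy at B3LYP-D3/TZVP in the gas phase (above the product as the data set optimised it on its own) that comes to 76.6 kcal/mol.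

I go through the verdicts one at a time. On the barrier: the blind forecast of 45.0 kcal/mol for the barrier in electronic energy at B3LYP-D3/TZVP in the gas phase (above the reactant as the data set optimised it on its own) came out 26.7 kcal/mol too low. On the place of the transition state: the blind forecast that the transition state would be central holds: this is a central transition state. On the forming bond to O5: the blind forecast of 1.95 Å for C2-O5 at the transition state came out 0.07 Å too long, which counts as a hit. On the breaking bond to O5: the forecast of 1.90 Å for C7-O5 came out 0.19 Å too short.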